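`CO/[C:3](=[N:5]\C)[N-:6][N+:4]#[C:8]C(F)F`

Let us start with the bonds on the board: C8-N5 has to form in `CO/[C:3](=[N:5]\C)[N-:6][N+:4]#[C:8]C(F)F>>CO[c:3]1[n:5](C)[c:8](C(F)F)[n:4][n:6]1`, and no bond breaks in the drawing. C3-N5 drops to a single bond, N6-C3 rises to a double bond, and C8-N4 drops to a double bond. The formal charges on N4 and N6 are gone on the right of the arrow. The product has a five-membered ring.

The step drawn here, read from left to right, is a ring closure of an N-imidoyl nitrile imine to a 4H-1,2,4-triazole.

What do we mean by the barrier of this step? How high is the saddle point, and how far does that figure move with the kind of energy, the level and the medium?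

Unless something else is named, an energy here is an electronic energy at ωB97M-V/def2-TZVP on geometries from B3LYP-D3(BJ)/def2-SVP in the gas phase and a barrier is counted from the reactant at its lowest located minimum. On that footing the step has a 4.8 kcal/mol barrier at ωB97M-V/def2-TZVP//B3LYP-D3(BJ)/def2-SVP in the gas phase, in electronic energy, above the reactant at its lowest located minimum.

Now we walk through the kinds of energy. Zero-point energy is the vibrational energy that a molecule keeps even in its lowest state. With that term included, the saddle point stands at a 4.3 kcal/mol barrier at ωB97M-V/def2-TZVP//B3LYP-D3(BJ)/def2-SVP in the gas phase, in electronic energy with zero-point energy, above the reactant at its lowest located minimum. Enthalpy brings us to a 3.9 kcal/mol barrier at ωB97M-V/def2-TZVP//B3LYP-D3(BJ)/def2-SVP in the gas phase, in enthalpy, above the reactant at its lowest located minimum. Free energy comes next, and the calculation gives a 4.8 kcal/mol barrier at ωB97M-V/def2-TZVP//B3LYP-D3(BJ)/def2-SVP in the gas phase, in free energy (harmonic, 1 atm), above the reactant at its lowest located minimum. Changing the standard state, we write a 4.8 kcal/mol barrier at ωB97M-V/def2-TZVP//B3LYP-D3(BJ)/def2-SVP in the gas phase, in free energy (harmonic, 1 M), above the reactant at its lowest located minimum. A different treatment of the low modes gives us a 4.7 kcal/mol barrier at ωB97M-V/def2-TZVP//B3LYP-D3(BJ)/def2-SVP in the gas phase, in free energy (low modes after Grimme, 1 atm), above the reactant at its lowest located minimum. Both changes at once leave us with a 4.7 kcal/mol barrier at ωB97M-V/def2-TZVP//B3LYP-D3(BJ)/def2-SVP in the gas phase, in free energy (low modes after Grimme, 1 M), above the reactant at its lowest located minimum.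

Let us hold the geometries still and change the level. With the saddle point and the minima on both sides kept as optimised at B3LYP-D3(BJ)/def2-SVP, the barrier in electronic energy above the reactant at its lowest located minimum in the gas phase comes to 6.2 kcal/mol at B3LYP-D3(BJ)/def2-SVP, 5.5 kcal/mol at B3LYP-D3(BJ)/6-31G(d), 7.6 kcal/mol at M06-2X/def2-TZVP, 5.6 kcal/mol at ωB97X-D/6-311+G(d,p) and 4.8 kcal/mol at ωB97M-V/def2-TZVP. Taking these one at a time against the level of the geometries, we start with the smaller basis: set against B3LYP-D3(BJ)/def2-SVP, B3LYP-D3(BJ)/6-31G(d)//B3LYP-D3(BJ)/def2-SVP moves the barrier, counted from the reactant at its lowest located minimum, by 0.7 kcal/mol: the two values count as about the same; both barriers are in electronic energy in the gas phase. Our next entry on the board is this one: set against B3LYP-D3(BJ)/def2-SVP, M06-2X/def2-TZVP//B3LYP-D3(BJ)/def2-SVP raises the barrier, counted from the reactant at its lowest located minimum, by 1.4 kcal/mol; both barriers are in electronic energy in the gas phase. The third entry completes the comparison: set against B3LYP-D3(BJ)/def2-SVP, ωB97X-D/6-311+G(d,p)//B3LYP-D3(BJ)/def2-SVP moves the barrier, counted from the reactant at its lowest located minimum, by 0.6 kcal/mol: the two values count as about the same; both barriers are in electronic energy in the gas phase.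

What remains is the medium. We begin with one continuum model: at B3LYP-D3(BJ)/def2-SVP, in electronic energy, a conductor-like polarizable continuum model of acetonitrile in place of the gas phase raises the barrier, counted from the reactant at its lowest located minimum, by 1.1 kcal/mol. Its companion for the same solvent comes beside it: at B3LYP-D3(BJ)/def2-SVP, in electronic energy, the SMD (solvation model based on density) continuum model of acetonitrile in place of the gas phase raises the barrier, counted from the reactant at its lowest located minimum, by 1.3 kcal/mol. Turning to the other solvent, we note that at B3LYP-D3(BJ)/def2-SVP, in electronic energy, a conductor-like polarizable continuum model of toluene in place of the gas phase moves the barrier, counted from the reactant at its lowest located minimum, by 0.6 kcal/mol: the two values count as about the same. The last line on the board joins it: at B3LYP-D3(BJ)/def2-SVP, in electronic energy, the SMD (solvation model based on density) continuum model of toluene in place of the gas phase moves the barrier, counted from the reactant at its lowest located minimum, by 0.8 kcal/mol: the two values count as about the same.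

Where does the step lead? The step has a reaction energy of -55.9 kcal/mol at B3LYP-D3(BJ)/def2-SVP in the gas phase, in electronic energy, between the minima at the two ends of the path. The ring closure shows a reaction energy of -63.3 kcal/mol at ωB97M-V/def2-TZVP//B3LYP-D3(BJ)/def2-SVP in the gas phase, in electronic energy, between the minima at the two ends of the path.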